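A: How high is the barrier when the anionic oxygen of this substrate takes the ethyl carbon away from bromine?

B: Draw the step for me.

A: `n1c2ccccc2n(c1N)-c1[c:2]([O-:6])c(ccc1)N.C[CH2:3][Br:4]>>c1ccc2c(nc(N)n2-c2[c:2]([O:6][CH2:3]C)c(N)ccc2)c1.[Br-:4]`

In kind, the step is a halide displacement at carbon by an aryloxide.

B: Which bonds change as drawn?

A: Two of them: O6-C3 forms and C3-Br4 breaks.

B: What sits around those atoms?

A: O6 carries the negative charge and is bonded to the ring carbon C2. Both ring neighbours of C2 bear nitrogen: one carries an amino group, the other a fused bicyclic ring system attached through a ring nitrogen, with an amino group of its own. C3 is a methylene carrying a methyl group and Br4.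

B: Then two questions are open. How long are the two bonds at the transition state, and how close to a straight line do O6, C3 and Br4 stand?

A: The reactant has C3-Br4 at 1.97 Å at the path's start. The transition state shows lengths of 2.02 Å for O6-C3 and 2.52 Å for C3-Br4 at the saddle, and O6-C3-Br4 at 164° at the saddle point. The product has O6-C3 measuring 1.45 Å at the product end.

B: How much bonding do those two distances carry at the saddle point?

A: GFN2-xTB provided charges and Wiberg bond orders. The saddle point has an O6-C3 bond order of 0.35 at the saddle and a C3-Br4 bond order of 0.46.

B: And the bond from C2 to O6, drawn on both sides?

A: That one stands at a C2-O6 bond order of 1.22.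

B: Which partner supplies the electrons?

A: The substrate has given up charge at the transition state, and the bromoethane has taken up charge at the saddle point.

B: Now the height you asked about.

A: Barriers start from the partners' complex, as gas-phase free energy (low modes after Grimme, 1 atm and 298 K), save where noted. Energies and geometries come from OrbMol v2, a neural network potential. For this step the calculation shows a barrier of 20.2 kcal/mol. A single starting conformer stands behind the barrier. The potential was trained to match ωB97M-V/def2-TZVPD.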